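`CC(C)C[S@@:5](=O)[O:4][CH2:8][CH:3]=[CH2:9]`

S5 carries an isobutyl group through its methylene carbon and a doubly bonded oxygen, and its third partner, O4, joins it to an allyl chain: `CC(C)C[S@@:5](=O)[O:4][CH2:8][CH:3]=[CH2:9]>>CC(C)C[S@:5](=O)([CH2:9][CH:3]=[CH2:8])=[O:4]`. The step drawn here, read from left to right, is a [2,3] rearrangement of an allyl sulfinate to an allyl sulfone. In the sulfinate, O4 is singly bonded to S5 and to C8, a methylene carbon. C8 is singly bonded to C3, which bears one hydrogen and a double bond to C9, the terminal methylene carbon. In the sulfone, S5 has four partners: the isobutyl group, two doubly bonded oxygens, of which O4 is one, and C9. The allyl chain is bound to sulfur through the carbon that was its alkene end, and C8 is now the terminal methylene carbon. C9-S5 forms and C8-O4 breaks. O4-S5 rises to a double bond, C3-C8 rises to a double bond, and C9-C3 drops to a single bond. At the saddle point the reacting atoms S5, O4, C8, C3 and C9 form a ring of five atoms. A barrier is counted from the reactant at its lowest located minimum; the structures are the gas-phase ones throughout, and a solvent model is laid on them in single-point calculations; all barriers rest on electronic energies from B3LYP-D3(BJ)/def2-SVP. In the gas phase this step's barrier is 34.3 kcal/mol; in a conductor-like polarizable continuum model of toluene it is 32.7 kcal/mol: the change of medium shifts the barrier by -1.6 kcal/mol. With 96 steps of this class counted, the median shift of the barrier is -1.7 kcal/mol; eight of ten lie between -2.4 kcal/mol and -1.4 kcal/mol; this step, itself counted, lies within that span. With a further step of the class in view, take 1.7 kcal/mol off the value in the gas phase, and the result estimates that step's barrier in the conductor-like model of toluene; that estimate has a margin of 0.7 kcal/mol (so far does the span reach from its median); such a margin leaves the continuum model's own error aside. Taking this step as the case, 34.3 kcal/mol less 1.7 kcal/mol is 32.6 kcal/mol; the barrier computed in the conductor-like model of toluene is 32.7 kcal/mol, a distance of 0.1 kcal/mol, inside the margin; with nothing taken off the gap would be 1.6 kcal/mol.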